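Which bonds change in `COc1ccc([C:2]2=[CH:7][CH2:6][C:9](=[O:5])[C@@H:8]2C)cc1>>COc1ccc(/[C:2]([CH:7]=[CH2:6])=[CH:8]/C)cc1.[C-:9]#[O+:5]`, and how far does the barrier of this step shift?

C6-C9 and C8-C9 have to break, and the drawing has no bond that forms. As drawn, from left to right, this step is a cheletropic loss of carbon monoxide from a cyclic ketone to a diene.

Take the ketone atom by atom. Its ring has five members: C2, C7, C6, C9 and C8. C9 is the carbonyl carbon, double-bonded to O5, and both breaking bonds end on it. C6 is a methylene carbon between C9 and C7. C8 lies between C9 and C2, carries one hydrogen and a methyl group, and is a stereocentre as drawn. C2 carries the para-methoxyphenyl group and is joined by the ring's double bond to C7, which has one hydrogen.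

On the product side, C9 and O5 form carbon monoxide, a separate molecule. C9-O5 is drawn there as a triple bond, with a formal negative charge on C9 and a formal positive charge on O5. The other product is an open chain of four carbons: C6, C7, C2 and C8. In it, C6-C7 rises to a double bond, with C6 as a methylene end. C7-C2 drops to a single bond. C2-C8 rises to a double bond, and the methyl group on C8 is drawn trans to the para-methoxyphenyl group on C2.

Barriers are heights above the reactant at its lowest located minimum; all barriers rest on electronic energies from B3LYP-D3(BJ)/def2-SVP; no structure was relaxed in a solvent model: each such model acts on the gas-phase geometries as they are. From the gas phase to a conductor-like polarizable continuum model of toluene this step's barrier goes from 58.4 kcal/mol to 59.5 kcal/mol; the shift with the change of medium is +1.1 kcal/mol. Taking the 453 counted steps of the class together, eight of ten shifts lie from +0.6 kcal/mol to +1.4 kcal/mol, around a median of +1.1 kcal/mol; this step is one of the counted; it lies within that span. With a further step of the class in view, the class's rule gives that step's barrier in the conductor-like model of toluene as the one in the gas phase plus 1.1 kcal/mol, in most cases within 0.5 kcal/mol (so far does the span reach from its median); the margin is on the shift alone, not on how true the continuum model is. Put to this step, the rule gives 58.4 kcal/mol plus 1.1 kcal/mol, or 59.5 kcal/mol: to the tenth the barrier computed in the conductor-like model of toluene; without the 1.1 kcal/mol of the rule the gap is 1.1 kcal/mol.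

How often such an estimate holds was counted on some computed cases of the class; for further cases it may hold less often.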